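`[Rh+2:6]<-1<-2<-3<-4([O:4]C(=[O:1])C)(<-[n:3]5c(cncc5)-c5[cH:5]c(ccc5)[C@@H](NC(=O)/C=C/c5c(cccc5)F)C)<-[cH]5[cH]4[cH-]3[cH]2[cH]51`

Next to the metal we find a pyrazine ring, held through N3, and beside it a benzene ring whose C5 still carries H5. We write the whole step out: `[Rh+2:6]<-1<-2<-3<-4([O:4]C(=[O:1])C)(<-[n:3]5c(cncc5)-c5[cH:5]c(ccc5)[C@@H](NC(=O)/C=C/c5c(cccc5)F)C)<-[cH]5[cH]4[cH-]3[cH]2[cH]51>>[Rh+2:6]<-1<-2<-3<-45(<-[O:4]=C([OH:1])C)(<-[n:3]6ccncc6-c6[c:5]5c([C@H](C)NC(=O)/C=C/c5c(F)cccc5)ccc6)<-[cH-]5[cH]1[cH]4[cH]3[cH]52`

In the starting complex Rh6 holds cyclopentadienyl and acetate. The source of the energies and structures is a neural network potential, OrbMol v2. At the start C5 is within reach of Rh6, a contact that is not drawn. In the drawing Rh6-C5 and H5-O1 form while C5-H5 breaks. What happens here is a carbon-hydrogen cleavage at rhodium in which a bound carboxylate takes the hydrogen.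

On the benzene ring, C5 sits between the carbon bearing the pyrazine and the carbon bearing the side chain. That side chain starts at a stereocentre with a methyl group and an amide nitrogen, and it runs on through a carbon-carbon double bond to a ring carrying fluorine. In the end form, the acetate has become acetic acid, held on the metal through O4, with the former H5 on O1. The metal, N3, C5 and the carbons joining them now close a ring. This is a single step of the cycle, from a complex taken as formed.

At the board we ask: how far does the metal travel to reach C5? At the saddle point Rh6-C5 stands at 2.21 Å; it is 2.58 Å before the step and 2.05 Å after the step. And how does H5 pass from carbon to oxygen? C5-H5 is 1.09 Å before the step and 1.32 Å in the transition structure. H5-O1 passes from 1.35 Å at the saddle to 0.98 Å after the step. What angle does H5 span between its partners in mid-transfer? The angle C5-H5-O1 measures 165° at the saddle. What happens to the oxygen held on the metal? Rh6-O4 runs from 2.02 Å before the step to 2.07 Å in the transition state and to 2.15 Å after the step. And how do the groups at the metal arrange themselves around C5? At the saddle point the angle O4-Rh6-C5 comes to 100°. The angle N3-Rh6-C5 goes from 77° in the transition state to 79° after the step.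

Now we turn to the energies. OrbMol v2 aims to copy ωB97M-V/def2-TZVPD; a small network trained at this level on like steps corrected the electronic energies. The whole is a singly charged cation, treated without a counterion. The measure is gas-phase electronic energy, from the starting form. The path needs a climb of 8.2 kcal/mol to the saddle point, and the end form faces a barrier of 17.8 kcal/mol for the way back. The path was traced from a single starting conformer. The end lies 9.6 kcal/mol below the start. The start is the form with one arm of the carboxylate free, and the cost of getting there from the chelate is not counted. The electronic energies hold no zero-point energy, while a hydrogen moves in this step.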